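Two acids are set against each other here. `COc1ccccc1[C:4](=[O:7])[OH:5]` has a 2-methoxyphenyl group on its carboxyl carbon C4, and `N#Cc1cccc([C:4](=[O:7])[OH:5])c1` has a 3-cyanophenyl group on that atom. C4 is bonded to O5 and O7, both reacting atoms, and the ring itself forms and breaks no bond. On the ring, the methoxy group stands ortho to C4 and the cyano group meta to it.

Each acid meets the carbodiimide `CN=C=NC`. Drawn for the 2-methoxyphenyl member, the step is `CN=[C:1]=[N:8]C.COc1ccccc1[C:4](=[O:7])[OH:5]>>C/N=[C:1](/[NH:8]C)[O:7][C:4](c1ccccc1OC)=[O:5]`. O5-H5 breaks, while N8-H5 and C1-O7 form.

What should the change do to the barrier? The forecaster reasoned that the acid would act mainly as a proton donor in this step, and that the barrier would depend on its acidity. The cyano group should draw electron density from the carboxyl group and should ease the transfer of H5. The methoxy group was thought to weaken the acid. The forecaster argued that H5 could lean toward the methoxy oxygen in the free acid, and that this stabilising contact would be lost on the way to the transition state. The forecaster expected the 3-cyanophenyl member to have the lower barrier, and it guessed a size for the gap.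

The level is ωB97M-V/def2-TZVP//B3LYP-D3(BJ)/def2-SVP in the gas phase and the energies are given in electronic energy, unless something else is named; a barrier is counted from the separated molecules. The blind forecast that the 3-cyanophenyl member would have the lower barrier holds: the barrier in electronic energy above the separated molecules at ωB97M-V/def2-TZVP//B3LYP-D3(BJ)/def2-SVP in the gas phase for the 2-methoxyphenyl member, 6.7 kcal/mol, is higher than that for the 3-cyanophenyl member, 3.8 kcal/mol. As for the size, the blind forecast of 2.5 kcal/mol for the gap by which the 3-cyanophenyl member would lie below the other, both barriers taken in electronic energy above the separated molecules at ωB97M-V/def2-TZVP//B3LYP-D3(BJ)/def2-SVP in the gas phase, came out 0.4 kcal/mol too small, which counts as a hit.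

How far apart do the two barriers stand? The barrier in electronic energy above the separated molecules at ωB97M-V/def2-TZVP//B3LYP-D3(BJ)/def2-SVP in the gas phase of the 2-methoxyphenyl member lies 2.9 kcal/mol above that of the 3-cyanophenyl member.

What do the two transition states look like? By bond order is meant the Wiberg bond order in the IAO basis, by charge the IAO charge, at B3LYP-D3(BJ)/def2-SVP. The transition state is central in both members.

The bond of the acid that breaks is O5-H5. O5-H5 and N8-H5 are about equally far along at the transition state of the 2-methoxyphenyl member, and O5-H5 and N8-H5 are about equally far along at the transition state of the 3-cyanophenyl member.

Then C1-O7, the new bond from the acid to the central carbon. At the transition state of the 2-methoxyphenyl member, N8-H5 is further along than C1-O7, and at the transition state of the 2-methoxyphenyl member, O5-H5 is further along than C1-O7. Turning to the 3-cyanophenyl member, at the transition state of the 3-cyanophenyl member, N8-H5 is further along than C1-O7, and at the transition state of the 3-cyanophenyl member, O5-H5 is further along than C1-O7.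

How far have the three bonds come overall? The mean share of their change in bond order that the three forming and breaking bonds have made at the transition state of the 3-cyanophenyl member, 52%, is larger than that at the transition state of the 2-methoxyphenyl member, 46%.

What charge does O7 carry? The charge on O7 at the transition state of the 2-methoxyphenyl member, -0.51 e, is more positive than that at the transition state of the 3-cyanophenyl member, -0.54 e. The two members are about the same in the charge on N8, the charge on C1, the charge on O5, the charge on H5 and the synchronicity, all at the transition state.

Where does the step end? The 2-methoxyphenyl member comes to a reaction energy of -19.5 kcal/mol in electronic energy between the separate, relaxed molecules of the two sides at ωB97M-V/def2-TZVP//B3LYP-D3(BJ)/def2-SVP in the gas phase for the 2-methoxyphenyl member. The 3-cyanophenyl member comes to a reaction energy of -18.5 kcal/mol in electronic energy between the separate, relaxed molecules of the two sides at ωB97M-V/def2-TZVP//B3LYP-D3(BJ)/def2-SVP in the gas phase for the 3-cyanophenyl member.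

One further pair of barriers remains. The barrier in electronic energy above the separated molecules at B3LYP-D3(BJ)/def2-SVP in the gas phase for the 2-methoxyphenyl member, 0.8 kcal/mol, is higher than that for the 3-cyanophenyl member, -1.7 kcal/mol.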